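In `C[C@H:9]1[CH:2]=[C:3](C(F)(F)F)[CH2:1][S:5]1(=O)=O>>C/[CH:9]=[CH:2]\[C:3](C(F)(F)F)=[CH2:1].O=[S:5]=O`, C9 carries a methyl group and one hydrogen and is a stereogenic carbon, with S5 and C2 as its ring neighbours. C2 carries one hydrogen and is joined by the ring's double bond to C3, which carries a trifluoromethyl group. C1 is a methylene carbon between C3 and S5, and S5 carries two oxygen atoms, each drawn with a double bond. The starting molecule is a neutral ring of five atoms, four of them carbon and one sulfur. In this step the sulfur atom leaves the ring: C9-S5 and C1-S5 break, and S5 departs with its two oxygen atoms as a molecule of sulfur dioxide. The four carbons left behind form an open chain, a diene. C2-C3 drops to a single bond. C9-C2 rises to a double bond, drawn in the (Z) form, and C9 is no longer stereogenic. C3-C1 rises to a double bond, and C1 is now a terminal methylene end.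

The numbers of 35 reactions of our own computing, each, as drawn, a cheletropic loss of sulfur dioxide from a 3-sulfolene to a diene, stand together on a card (a summary in numbers, counted over reactions of one class) of this reaction's class; without exception they start from a 3-sulfolene with a methyl group on a saturated ring carbon and a group on a double-bond carbon; of each the card counts the path that forms the new stereogenic double bond in the (Z) form. From one of the card's reactions to the next the group on the double-bond carbon farther from the methyl group changes; nothing else that is drawn differs among them. The setting: electronic energy, ωB97M-V/def2-TZVP//B3LYP-D3(BJ)/def2-SVP, the gas phase; a barrier is measured from the minimum at the reactant end of the path. Eight of ten barriers of the card lie between 36.5 kcal/mol and 39.0 kcal/mol; the median is 37.7 kcal/mol. How far the median of the others carries as an estimate, the members show: left out in turn and given it, they are missed by 0.9 kcal/mol on the mean; for 94% of them it lies within two kcal/mol. Left out in its turn, this reaction is given 37.7 kcal/mol. 38.5 kcal/mol is the barrier from this reaction's own calculation. The range of eight in ten of the card's barriers has this one inside it. 0.8 kcal/mol too low: so the estimate came out, a miss about as large as the card's mean error of 0.9 kcal/mol. The two breaking bonds go by length on the card: the shorter of each reaction with the shorter ones, the longer with the longer; at the saddle point, the card has the shorter breaking bond (C1-S5 here) between 2.16 Å and 2.30 Å in eight of ten reactions and estimates 2.24 Å; calculated: 2.33 Å; the card has the longer breaking bond (C9-S5 here) between 2.42 Å and 2.52 Å in eight of ten reactions and estimates 2.47 Å; calculated: 2.42 Å.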